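For the step `[CH:2]#[N+:5][S-:8].COC[C:4](C(=O)OC)=[O:3]>>COC[C@:4]1(C(=O)OC)[CH:2]=[N:5][S:8][O:3]1`, how far have the two new bonds come at the transition state, and what does reaching it cost?

The step drawn here, read from left to right, is a 1,3-dipolar cycloaddition of a nitrile sulfide to a carbonyl group. This way round is one of two ways in which these two partners could add; calculation alone does not settle which way such partners take in an experiment. Partner A is `[CH:2]#[N+:5][S-:8]`, which bears C2, N5 and S8, and partner B is `COC[C:4](=[O:3])C(=O)OC`, which bears O3 and C4.

The product `COC[C@:4]1(C(=O)OC)[CH:2]=[N:5][S:8][O:3]1` holds a five-membered ring. Two bonds form: C2-C4 joins the carbon of partner A to the carbonyl carbon of partner B, and S8-O3 joins the sulfur of partner A to the carbonyl oxygen of partner B. C4-O3 drops to a single bond, and C2-N5 is drawn triple in partner A and double in the product. C4 also bears a methoxymethyl group and an ester group. Four questions are open. Do the two bonds form in one stage? Where does the transition state lie? Which partner gives electrons? What does it cost to bend each partner into shape?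

On the first question, the path has a single stage. The optimised saddle-point structure has C2-C4 at 1.99 Å and S8-O3 at 2.46 Å at the transition state. For comparison, the calculation places C2-C4 at 1.54 Å at the product end of the path and S8-O3 at 1.73 Å.

The bond orders are of Wiberg's kind, in the IAO basis and the charges are IAO charges, at B3LYP-D3(BJ)/def2-SVP. How far has each bond come? The bond order of S8-O3 at the transition state, 0.27, is smaller than that of C2-C4, 0.41. In terms of progress, C2-C4 stands at 43% of its change in bond order at the transition state, and S8-O3 stands at 33% of its change in bond order. The two bonds drawn as multiple bonds show a bond order of 2.10 for C2-N5 and a bond order of 1.51 for C4-O3. Over the two forming bonds, the two forming bonds have made 38% of their change in bond order on average, and the saddle point is early.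

Now the flow of electrons. Partner A has given up 0.25 e of charge at the transition state, and partner B has taken up 0.25 e of charge at the transition state. On the sulfur side the path runs from a charge of -0.13 e on S8 at the reactant end of the path to a charge of 0.26 e on S8 at the transition state. On the oxygen side it runs from a charge of -0.35 e on O3 at the reactant end of the path to a charge of -0.44 e on O3 at the transition state. And the frontier orbitals? The gap from the HOMO of partner B to the LUMO of partner A at B3LYP-D3(BJ)/def2-SVP, 6.2 eV, is larger than the gap from the HOMO of partner A to the LUMO of partner B at B3LYP-D3(BJ)/def2-SVP, 4.7 eV.

The remaining questions concern energy, and here the level is ωB97M-V/def2-TZVP//B3LYP-D3(BJ)/def2-SVP in the gas phase, the energies are given in free energy (low modes after Grimme, 1 M) and a barrier is counted from the complex of the two partners, unless something else is named. What does the bending cost each partner? The electronic distortion energy of partner A at B3LYP-D3(BJ)/def2-SVP in the gas phase, 19.0 kcal/mol, is larger than that of partner B, 11.5 kcal/mol. The balance against the attraction between the partners is this: the 19.0 kcal/mol of electronic energy to distort partner A, the 11.5 kcal/mol of electronic energy to distort partner B and the electronic interaction energy of -22.8 kcal/mol between them add up to the barrier of 7.7 kcal/mol in electronic energy above the separated molecules at B3LYP-D3(BJ)/def2-SVP in the gas phase.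

Counted from the complex, the step requires a barrier of 22.1 kcal/mol in free energy (low modes after Grimme, 1 M) above the complex of the two partners at ωB97M-V/def2-TZVP//B3LYP-D3(BJ)/def2-SVP in the gas phase. It ends with a reaction energy of -17.6 kcal/mol in free energy (low modes after Grimme, 1 M) between the minima at the two ends of the path at ωB97M-V/def2-TZVP//B3LYP-D3(BJ)/def2-SVP in the gas phase.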